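In `C=[CH2:3].N[N:1](O)[CH:7]=O>>C=[CH:3][CH:7]=O.N[NH:1]O` a formyl group sits on a nitrogen that also bears an amino group and a hydroxyl group, and the other partner offers a hydrogen on a carbon of a carbon-carbon double bond. The bonds that change in this step: a carbon-carbon bond forms, a hydrogen-nitrogen bond forms, a carbon-hydrogen bond breaks and a carbon-nitrogen bond breaks; the members of its class, steps that start from two molecules, drawn from a public data set and recomputed here, share this pattern. Membership goes by the changing bonds and by which of them share an atom, not by what else the molecules bear; the largest member has 10 non-hydrogen atoms.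

What is each molecule? Ethene, `C=[CH2:3]`, is two carbons joined by a double bond, each with two hydrogens; one of these carbons is C3, and one of its hydrogens is H3. The partner, `N[N:1](O)[CH:7]=O`, has N1 at its centre, with three single bonds: to the amino nitrogen, to the hydroxyl oxygen and to C7. C7 is the formyl carbon, with a double bond to oxygen and one hydrogen. N1 carries no hydrogen as drawn, and neither molecule has a formal charge.

Which named atoms are involved? C3-H3 breaks and N1-C7 breaks, while C7-C3 forms and N1-H3 forms, all in the same step. At the saddle point the reacting atoms C3, H3, N1 and C7 form a ring of four atoms.

What is new in the products? In `C=[CH:3][CH:7]=O` the new bond is C7-C3, and C3 bears the formyl group where H3 stood. In `N[NH:1]O` the new bond is N1-H3, and N1 bears that hydrogen beside its amino and hydroxyl groups.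

Electronic energies in the gas phase, barriers from the separated molecules; both levels on geometries from B3LYP-D3(BJ)/def2-SVP. Between B3LYP-D3(BJ)/def2-SVP and ωB97M-V/def2-TZVP this step's barrier moves by +4.4 kcal/mol: from 61.3 kcal/mol to 65.7 kcal/mol. The 130 steps of its class computed alike show +4.6 kcal/mol in the median for that change, eight of ten between +3.1 kcal/mol and +6.4 kcal/mol: this step lies inside that span. Take the barrier at B3LYP-D3(BJ)/def2-SVP of a next step computed alike and add the median of its class; the barrier at ωB97M-V/def2-TZVP should lie within 1.8 kcal/mol of that: of the steps counted, eight of ten or more bear that out. With nothing added this step's barriers at B3LYP-D3(BJ)/def2-SVP and at ωB97M-V/def2-TZVP lie 4.4 kcal/mol apart; adding the median gives 65.9 kcal/mol and leaves 0.2 kcal/mol: within the allowance. This step is one of the 130 steps counted.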